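`F[C:8]([CH:7]=[CH2:6])=[CH2:1].O=C/[CH:9]=[CH:3]/Cl`

Two bonds have to be made: C6-C3 forms and C1-C9 forms, in the same step, and no bond breaks outright. C8-C1, C6-C7 and C3-C9 each drop to a single bond, and C7-C8 rises to a double bond.

One molecule is the diene `[CH2:6]=[CH:7][C:8](=[CH2:1])F`, a chain of four carbons that runs C1, C8, C7, C6. C1 and C6 are its two methylene ends, and C7 carries one hydrogen. The fluorine sits on C8, an inner carbon of the diene, directly bonded to C1, so one of the two reacting ends has the fluorine-bearing carbon as its neighbour. The other end, C6, has C7 as its neighbour.

The other molecule is the aldehyde `O=C/[CH:9]=[CH:3]/Cl`, with an E double bond between C9 and C3. C9 carries the formyl group and one hydrogen; C3 carries the chlorine and one hydrogen. Each reacting carbon of this alkene therefore bears its own group directly. The carbon-oxygen double bond of the formyl group is the same on both sides of the reaction as drawn.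

The product is `O=C[C@@H:9]1[CH2:1][C:8](F)=[CH:7][CH2:6][C@H:3]1Cl`, a cyclohexene whose ring runs C9, C1, C8, C7, C6, C3 and back to C9. The fluorine stays on C8, which is now a carbon of the ring double bond, and C7 is the other carbon of that double bond. C1 and C6 are now ring methylene groups. The formyl group stays on C9 and the chlorine stays on C3, so these two groups sit on neighbouring ring carbons, and both carbons are stereocentres as drawn. Going round the ring, C1 lies between C9 and C8, while C3 stands across the ring from C8.

50 reactions that we have computed ourselves make up a card of this reaction's class: each, as drawn, a Diels-Alder reaction, each with a path that joins its two ends; all of them are computed here along the path that puts the dienophile's carbonyl, cyano or nitro group exo (away from the diene's inner carbons) and places the carbon that bears it 1,3 to the diene's substituted carbon on the new ring, and pair a 2-substituted open-chain diene with an (E)-1,2-disubstituted alkene. At ωB97M-V/def2-TZVP//B3LYP-D3(BJ)/def2-SVP in the gas phase, all energies are electronic; a barrier counts from the separated molecules. On the card the middle eight tenths of the barriers run from 16.4 kcal/mol to 24.2 kcal/mol, around a median of 19.4 kcal/mol. The card's test on itself: each member is left out in turn and given the median of the others; the mean absolute error is 2.6 kcal/mol, and 54% of the estimates lie within two kcal/mol. Made without this reaction, the estimate is 19.3 kcal/mol. Calculated, the barrier is 20.4 kcal/mol. Against the card's middle eight tenths this barrier lies inside the span. The estimate missed by 1.1 kcal/mol, too low; that is smaller than the card's mean error of 2.6 kcal/mol. At the saddle point, for C6-C3 eight of ten of the card's reactions have 2.07 Å to 2.18 Å, the card estimates 2.13 Å, and the calculation gives 2.07 Å; for C1-C9 eight of ten of the card's reactions have 2.26 Å to 2.47 Å, the card estimates 2.38 Å, and the calculation gives 2.48 Å. By how far its bonds have changed, this is an early transition state.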